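`O=c1cc(oc2c1[C@H](O)[C@H:1]([C@H:7]([O:3][C:4](C)=[O:8])[C@H]2Cl)O)CCc1ccc(OC)cc1`

A: C7 of the reactant carries an acetate, bound through O3, with O8 as its carbonyl oxygen. C1, next door, carries a hydroxyl group and H1, and the carbon on the other side of C7 carries chlorine. Written out, the step is `O=c1cc(oc2c1[C@H](O)[C@H:1]([C@H:7]([O:3][C:4](C)=[O:8])[C@H]2Cl)O)CCc1ccc(OC)cc1>>c1cc(ccc1CCc1cc(=O)c2c([C@H](Cl)[CH:7]=[C:1](O)[C@H]2O)o1)OC.[O:3]=[C:4]([OH:8])C`.

B: Which bonds change?

A: C1-H1 and C7-O3 break, and O8-H1 forms. C7-C1 becomes double. In the acetate part, C4-O8 drops to a single bond and O3-C4 turns into a double bond. As drawn, the step is a loss of acetic acid from an acetate.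

B: What would one expect from the structures alone?

A: The forecaster reasoned that no base would assist in the gas phase. It expected the cost to be that of breaking a carbon-oxygen bond, with partial compensation from the new bonds. The chlorine should withdraw electron density and raise the barrier slightly. The hydroxyl group on C1 should help somewhat by making H1 a little easier to remove. The forecaster judged the entropy loss small, and it expected the free-energy barrier to lie only slightly below the electronic one.

B: And the geometry?

A: The forecaster pictured carbon-oxygen cleavage running ahead of proton transfer. C7-O3 should be stretched, and H1 should sit between C1 and O8, somewhat closer to the oxygen.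

B: What does the saddle point look like?

A: The optimised structure has O8-H1 measuring 1.36 Å and C7-O3 at 1.99 Å and C1-H1 at 1.29 Å at the saddle point. H1 sits closer to C1, so the guess that it would be closer to the oxygen did not hold. On the bond being made: the guess of 1.27 Å for O8-H1 ended up 0.09 Å too short. The forecast of 2.12 Å for C7-O3 lay 0.13 Å too long.

B: What are the reference lengths?

A: For comparison, the computation gives C7-O3 measuring 1.43 Å at the path's reactant end and C1-H1 measuring 1.09 Å at the start of the path. The new bond appears as O8-H1 measuring 0.99 Å at the path's end.

B: How do the bond orders look at the transition state?

A: Bond orders are Wiberg values, taken from GFN2-xTB. The two bonds to H1 show a bond order of 0.33 for O8-H1 in the transition state and a bond order of 0.46 for C1-H1. The breaking carbon-oxygen bond has a bond order of 0.32 for C7-O3. In the acetate part the computation shows a bond order of 1.45 for C4-O8 and a bond order of 1.45 for O3-C4. The ring bond shows a bond order of 1.32 for C7-C1.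

B: How large is the barrier?

A: The scale is gas-phase free energy (low modes treated after Grimme, 1 atm and 298 K), from the minimum at the start of the path. A neural network potential named OrbMol v2 provided both energies and geometries. The potential imitates ωB97M-V/def2-TZVPD. A small network taught on like steps at the potential's target DFT level adjusted the electronic energies and left the geometries unchanged. The climb comes out as a 47.7 kcal/mol barrier. The blind forecast of 43.0 kcal/mol for the barrier came out 4.7 kcal/mol too low. One starting conformer stands behind the barrier.

B: And the products?

A: For the whole step the calculation yields an energy change of -6.0 kcal/mol, between the path's two minima, where the products remain together as one complex. Not drawn is a hydrogen bond at the end, from the former H1 to a hydroxyl oxygen. The thermal terms were taken from the uncorrected potential.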